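Question: which bonds are made and broken in `CC[S@@:2](=O)[O:5][CH2:6][C:7]#[C:8]C1OCCO1>>CC[S:2](=O)(=[O:5])[C:8](C1OCCO1)=[C:7]=[CH2:6]`, and what barrier does this step have?

The step drawn here, read from left to right, is a [2,3] rearrangement of a propargyl sulfinate to an allenyl sulfone.

C8-S2 forms and C6-O5 breaks. In the reactant, S2 is drawn as a stereocentre: it bears an ethyl group, one doubly bonded oxygen and O5, and O5 leads on to the methylene carbon C6. C6 is attached to C7, and C7 is joined by a triple bond to C8. C8 carries a five-membered dioxolane ring, bound through the ring carbon that stands between the two ring oxygens. C8-C7 drops to a double bond, C7-C6 rises to a double bond, and O5-S2 rises to a double bond. At the saddle point, S2, O5, C6, C7 and C8 form a ring of five atoms. What is new in the product is the allene unit running from C8 through C7 to the methylene end C6, and a sulfone sulfur S2 with two doubly bonded oxygens, one of them O5. C8 now bears this sulfonyl group beside the dioxolane ring.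

On geometries from B3LYP-D3(BJ)/def2-SVP throughout: electronic energies in the gas phase, with barriers from the reactant at its lowest located minimum.

At B3LYP-D3(BJ)/def2-SVP this step's barrier is 27.4 kcal/mol, at ωB97M-V/def2-TZVP 22.4 kcal/mol: a move by -5.0 kcal/mol.

In its class 85 steps are computed alike, median move -4.6 kcal/mol; the middle eight tenths reach from -6.4 kcal/mol to +0.5 kcal/mol: this step lies inside that span.

The class moves by -4.6 kcal/mol in the median, by less than its allowance; on a single step the median may help or not; the class's median added to the barrier at B3LYP-D3(BJ)/def2-SVP estimates the barrier at ωB97M-V/def2-TZVP for a next step computed alike, 5.1 kcal/mol being the allowance: eight of ten or more of the steps counted came within the allowance.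

Taken as it is, this step's barrier at B3LYP-D3(BJ)/def2-SVP misses the one at ωB97M-V/def2-TZVP by 5.0 kcal/mol; the sum with the median is 22.8 kcal/mol, 0.4 kcal/mol the distance left: within the allowance.

The 85 steps counted do not include this step.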